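`O[C:9]1=[C:1](O)C[O:8][C:6]1=[O:5]`

Student: What does it do to the barrier of this ring contraction if the hydroxy group on C9 is swapped for an amino group?

Start with the structures as drawn. The hydroxy member begins as `O[C:9]1=[C:1](O)C[O:8][C:6]1=[O:5]` and the amino member as `N[C:9]1=[C:1](O)C[O:8][C:6]1=[O:5]`. Both are five-membered lactones. C9 sits between the carbonyl carbon C6 and the ring carbon C1, which bears a hydroxy group in both members. The group that varies stands on C9 itself. C9 takes no part in the bond that forms or in the bond that breaks, but it is the neighbour of both carbons that do. Written out for the hydroxy member, the step is `O[C:9]1=[C:1](O)C[O:8][C:6]1=[O:5]>>O[C:9](=[C:6]=[O:5])[C@@:1]1(O)C[O:8]1`. The ring oxygen O8 moves across: C6-O8 breaks and C1-O8 forms, closing a three-membered ring. C9-C1 drops to a single bond and C6-C9 rises to a double bond. The reacting atoms C1, C9, C6 and O8 make a ring of four at the transition state.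

What would one expect from the structures alone? The forecaster reasoned that electron density at C9 should build up as the ketene end develops. It reasoned that a lone-pair donor on that carbon would compete with the cumulated system and would cost energy. The forecaster judged nitrogen the stronger donor, so the amino member should pay the greater penalty. The hydroxy member was therefore expected to cross its saddle point with the lower barrier, by a moderate margin.

For the energies, the level is ωB97M-V/def2-TZVP//B3LYP-D3(BJ)/def2-SVP in the gas phase and the energies are given in electronic energy, unless something else is named; a barrier is counted from the minimum at the reactant end of the path. The calculation gives the following difference: the barrier in electronic energy above the minimum at the reactant end of the path at ωB97M-V/def2-TZVP//B3LYP-D3(BJ)/def2-SVP in the gas phase of the hydroxy member lies 6.0 kcal/mol above that of the amino member. On the order of the two barriers, the blind forecast that the hydroxy member would have the lower barrier does not hold: the barrier in electronic energy above the minimum at the reactant end of the path at ωB97M-V/def2-TZVP//B3LYP-D3(BJ)/def2-SVP in the gas phase for the amino member, 69.8 kcal/mol, is lower than that for the hydroxy member, 75.8 kcal/mol. On the size of the gap, the blind forecast of 3.0 kcal/mol for the gap by which the hydroxy member would lie below the other, both barriers taken in electronic energy above the minimum at the reactant end of the path at ωB97M-V/def2-TZVP//B3LYP-D3(BJ)/def2-SVP in the gas phase, came out 9.0 kcal/mol too large.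

Now to the two transition states. A word on terms: by bond order is meant the Wiberg bond order in the IAO basis, at B3LYP-D3(BJ)/def2-SVP. According to the calculation, the transition state is late in both members. The breaking bond ends on C6, next to the varied group, and it is the one to ask about at the start. In the calculated geometries, C6-O8 at the transition state of the amino member, 2.17 Å, is longer than that bond at the transition state of the hydroxy member, 2.07 Å. Within the hydroxy member, C6-O8 is further along than C1-O8 at the transition state of the hydroxy member. Within the amino member, C6-O8 is further along than C1-O8 at the transition state of the amino member. For the rest, the calculation finds that the two members are about the same in the C1-O8 distance, the mean share of their change in bond order that the two forming and breaking bonds have made and the synchronicity, all at the transition state. As for where the step ends, the calculation finds that the reaction energy in electronic energy between the minima at the two ends of the path at ωB97M-V/def2-TZVP//B3LYP-D3(BJ)/def2-SVP in the gas phase for the amino member, 54.0 kcal/mol, is lower than that for the hydroxy member, 57.4 kcal/mol.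

Which C6-O8 distance at the transition state goes with the lower barrier?

In this pair the lower barrier in electronic energy above the minimum at the reactant end of the path at ωB97M-V/def2-TZVP//B3LYP-D3(BJ)/def2-SVP in the gas phase goes with the longer C6-O8 distance at the transition state.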